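Start with the drawing, before any energy comes up. You have two partners for one and the same molecule, `FC(F)(F)[C:10]([CH:7]=[C:9]=[O:4])=[O:2]`. In it the trifluoromethyl group stands on C10, C10 carries O2, and C7 links C10 to C9, which bears O4. Here is the reaction of the hydrogen member as drawn: `FC(F)(F)[C:10]([CH:7]=[C:9]=[O:4])=[O:2].[CH2:1]=[O:3]>>FC(F)(F)[C:10]1=[CH:7][C:9](=[O:4])[O:3][CH2:1][O:2]1`. What changes? O2-C1 forms and C9-O3 forms, and the carbonyl partner closes a ring through its two atoms C1 and O3.

The hydrogen member brings `[CH2:1]=[O:3]`, with two hydrogens on C1. The methoxycarbonyl member brings `COC(=O)[CH:1]=[O:3]`, where a methoxycarbonyl group takes the place of one of those hydrogens. So where does the one change sit? Right on C1, an atom that gains a bond. O3 stands next to it, and C9 lies further off, in the other molecule.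

What would you expect from the structures alone? The forecaster reasoned that the lone pair of O3 would push into C9 and lead the approach. It expected the ester group to draw density out of O3 and weaken that push. It also expected that group to make C1 more electrophilic and help the closure of O2-C1. The forecaster judged that closure to come late and add little to the barrier, so the effect on O3 should win. The forecaster expected the hydrogen member to have the lower barrier. It expected a gap to the other member from the weaker push of O3.

Barriers are counted from the separated molecules; unless something else is named they are given in electronic energy, in the gas phase, at ωB97M-V/def2-TZVP//B3LYP-D3(BJ)/def2-SVP. As for the two barriers, the blind forecast that the hydrogen member would have the lower barrier does not hold: the barrier in electronic energy above the separated molecules at ωB97M-V/def2-TZVP//B3LYP-D3(BJ)/def2-SVP in the gas phase for the methoxycarbonyl member, 0.5 kcal/mol, is lower than that for the hydrogen member, 2.3 kcal/mol. The blind forecast of 3.0 kcal/mol for the gap by which the hydrogen member would lie below the other, both barriers taken in electronic energy above the separated molecules at ωB97M-V/def2-TZVP//B3LYP-D3(BJ)/def2-SVP in the gas phase, came out 4.8 kcal/mol too large. Put as a single difference, the barrier in electronic energy above the separated molecules at ωB97M-V/def2-TZVP//B3LYP-D3(BJ)/def2-SVP in the gas phase of the methoxycarbonyl member lies 1.8 kcal/mol below that of the hydrogen member.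

Now go to the transition states and take the bonds one at a time. The bond orders are of Wiberg's kind, in the IAO basis, at B3LYP-D3(BJ)/def2-SVP. Where do you look? The varied group stands on C1. The bond to ask about is O2-C1, the one that C1 receives. Compare it across the two members: O2-C1 at the transition state of the hydrogen member, 2.25 Å, is longer than that bond at the transition state of the methoxycarbonyl member, 2.07 Å. Then turn to C9-O3, the new bond at the other end of the partner. In the optimised structures, C9-O3 at the transition state of the methoxycarbonyl member, 1.99 Å, is shorter than that bond at the transition state of the hydrogen member, 2.13 Å. How do the two bonds stand beside each other within a member? O2-C1 at the transition state of the hydrogen member, 2.25 Å, is longer than C9-O3, 2.13 Å, and O2-C1 at the transition state of the methoxycarbonyl member, 2.07 Å, is longer than C9-O3, 1.99 Å.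

How far have the bonds come? At the transition state of the methoxycarbonyl member, C9-O3 and O2-C1 are about equally far along. The mean share of their change in bond order that the two forming bonds have made at the transition state of the hydrogen member, 15%, is smaller than that at the transition state of the methoxycarbonyl member, 25%. How evenly do the two bonds change? The synchronicity at the transition state of the hydrogen member, 0.85, is smaller than that at the transition state of the methoxycarbonyl member, 0.94. And the place on the path? The transition state is early in both members.

Where does the step end? Both members end in the closed ring, and in the calculation the reaction energy in electronic energy between the separate, relaxed molecules of the two sides at ωB97M-V/def2-TZVP//B3LYP-D3(BJ)/def2-SVP in the gas phase for the methoxycarbonyl member, -30.6 kcal/mol, is higher than that for the hydrogen member, -34.1 kcal/mol.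

Does the barrier go along with the O2-C1 distance at the transition state?

In this pair the lower barrier in electronic energy above the separated molecules at ωB97M-V/def2-TZVP//B3LYP-D3(BJ)/def2-SVP in the gas phase goes with the shorter O2-C1 distance at the transition state.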